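`C=C[C:3]#[N+:6][O-:9].CC(C)/[CH:7]=[CH:5]/[N+](=O)[O-]>>C=C[C:3]1=[N:6][O:9][C@H:7](C(C)C)[C@H:5]1[N+](=O)[O-]`

`C=C[C:3]#[N+:6][O-:9].O=[N+]([O-])/[CH:5]=[CH:7]/C(F)(F)F>>C=C[C:3]1=[N:6][O:9][C@@H:7](C(F)(F)F)[C@@H:5]1[N+](=O)[O-]`

Taken from left to right as drawn, the one reaction is a 1,3-dipolar cycloaddition of a nitrile oxide to an alkene and so is the other.

The one change from the isopropyl member to the trifluoromethyl member is the group on C7: an isopropyl group in the former, a trifluoromethyl group in the latter. On the left-hand side of each reaction stand two separate molecules. One is the same in both members: a nitrile oxide with the chain C3, N6, O9, a triple bond between C3 and N6, formal charges on N6 and O9, and a vinyl group on C3. The other is an alkene with a double bond between C5 and C7, a nitro group on C5 and the varied group on C7. On the right-hand side stands one molecule with a five-membered ring of C3, N6, O9, C7 and C5. It has two bonds that the left-hand side lacks: C3-C5 and O9-C7. C5-C7 is a single bond on the right-hand side and C3-N6 a double bond, and the formal charges on N6 and O9 are gone. No pair of atoms bonded on the left-hand side is parted on the right-hand side. The varied group sits on an atom whose bonds change, on both sides: on the alkene carbon C7 on the left, and on the ring carbon C7, bonded to O9, on the right.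

Reactants and products keep the structures optimised at B3LYP-D3(BJ)/def2-SVP, at whichever level their energy is computed; a difference of 1.0 kcal/mol or less is too close to call; above that, the lower reaction energy is the more negative or less positive one; only the level changes; the reaction energies stay electronic and in the gas phase; a reaction energy is, for both members, the difference between the separate, relaxed molecules of the two sides, left-hand side subtracted from right-hand side. The isopropyl member's reaction energy at M06-2X/def2-TZVP amounts to -45.9 kcal/mol, the trifluoromethyl member's to -47.3 kcal/mol, so that the trifluoromethyl member lies 1.4 kcal/mol lower. Taken at ωB97M-V/def2-TZVP, the reaction energy is -50.3 kcal/mol in the isopropyl member's case and -51.1 kcal/mol in the trifluoromethyl member's; neither is named as the lower, since 0.8 kcal/mol is too close to call. On paper, the trifluoromethyl member's reaction forwards and the isopropyl member's backwards add up to an exchange, whose energy is the trifluoromethyl member's reaction energy less the isopropyl member's. On going from M06-2X/def2-TZVP to ωB97M-V/def2-TZVP the reaction energy of the isopropyl member shifts by -4.4 kcal/mol, the one of the trifluoromethyl member by -3.8 kcal/mol; the difference between the two changes by 0.6 kcal/mol, from -1.4 kcal/mol to -0.8 kcal/mol. From 961 reactions of this class 865 pairs were formed and counted: a reaction energy shifts by 4.3 kcal/mol in the median, a difference by 0.3 kcal/mol (sizes only); eight in ten differences change by 0.7 kcal/mol at most; a lower member can be named at M06-2X/def2-TZVP in 595 pairs: at ωB97M-V/def2-TZVP the same member is lower in 561, the other in none, and the call is too close in 34; this pair is part of that count. Looking ahead to the next pair of this class, estimate the difference at ωB97M-V/def2-TZVP by the one at M06-2X/def2-TZVP; eight times out of ten the two lie within 0.7 kcal/mol; in 561 of the 595 ranked pairs the lower member stays the same; single reaction energies are shifted at least twice as much, 4.3 kcal/mol against 0.3 kcal/mol in the median; the counts compare one setting with the other and give no verdict on either level. This pair: a change of 0.6 kcal/mol in the difference, within the 0.7 kcal/mol that covers eight pairs in ten; at M06-2X/def2-TZVP the lower reaction energy belongs to the trifluoromethyl member; at ωB97M-V/def2-TZVP the call is too close.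

How often such an estimate holds was counted on some computed cases of the class; for further cases it may hold less often.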